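How high is the barrier for this step? Hold on to that question, and turn first to the drawing.

`Cc1cccc(C)c1O[C@]12CCC[C@H](C1)C[C:2](=[O:5])C2.[MnH:7]<-1<-2(<-[C-]#[O+])(<-[C-]#[O+])<-[P:8](CC[NH:6]1CC[P:1]2(C)C)(C)C>>Cc1cccc(C)c1O[C@]12CCC[C@H](C1)C[C@@H:2]([O-:5])C2.[Mn+:7]<-1<-2(<-[NH:6](CC[P:8]2(C)C)CC[P:1]1(C)C)(<-[C-]#[O+])<-[C-]#[O+]`

The step is the shift of a hydride from a pincer complex of manganese to a carbonyl group, as far as the ion pair. The two drawn molecules lie together as a single complex at the start. The origin of the energies and coordinates is a neural network potential, OrbMol v2. All three points were calculated with paired spins, as a singlet.

What sits on the metal? The ligands of Mn7 at the start include two carbon monoxide ligands and an amine pincer with two dimethylphosphino arms. Read the pincer with care, and you find P1, P8 and N6 all bonded to Mn7. Each phosphorus reaches N6 through a two-carbon link, which gives two five-membered chelate rings around the metal. H7 is bonded directly to Mn7, and H6 is bonded to N6.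

What does the other partner bring? It is a ketone, with O5 on C2, and C2 stands between two methylene groups. This carbon belongs to a bridged cage built from two six-membered rings. A bridgehead of that cage carries a dimethylphenoxy group, which the drawing leaves unchanged.

Which atoms move? By the drawing, C2-H7 forms while Mn7-H7 breaks. Now compare the two sides of the drawing. In the end form, O5 carries a negative charge, Mn7 carries a positive charge, and C2 has become a stereocentre. The pincer and both carbonyl ligands remain on Mn7.

Two questions stay open. What becomes of the hydrogen on nitrogen? H6 stays on N6, and at the end it holds O5 in an ion pair, and its own move was not followed. Does H7 leave the metal entirely? At the end H7 still bridges to Mn7, a contact that is not drawn.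

What can you say about the shape at each point? No bond lengths are given for the start and the end, as too few were checked. The transition state gives you the full picture. At the transition state C2-H7 comes to 1.61 Å, and Mn7-H7 is 1.72 Å in the transition state. O5-C2 stands at 1.25 Å in the transition structure, and O5···H6 is 1.76 Å in the transition state. At the saddle point N6-H6 measures 1.03 Å.

And the bonds that hold the pincer to the metal? Mn7-N6 is 2.14 Å at the saddle, and Mn7-P8 stands at 2.27 Å in the transition state. At the transition state Mn7-P1 reads 2.25 Å.

Now for the energies. OrbMol v2 approximates ωB97M-V/def2-TZVPD; a small network trained at that level on similar steps corrected the electronic energies. Zero-point energy is missing from the electronic energies, and a hydrogen moves in this step. The scale is gas-phase electronic energy, from the starting form. Here is the answer to the opening question: the step carries a 14.5 kcal/mol barrier. The barrier is counted from a single arrangement and conformer of the partners, and a lower one is not ruled out. And where does the step end? The second minimum sits 11.3 kcal/mol above the first.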